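Question: for the rearrangement `C[C:3](C[C:8](=O)[O:1]N)=[O:7]>>C[C@@:3]1([O:1]N)C[C:8](=O)[O:7]1`, describe the course of the reaction from the reactant end to the product end, locate the transition state, and give the barrier.

Answer. Start with the reactant `CC(=O)CC(=O)ON`, written with labels as `C[C:3](C[C:8](=O)[O:1]N)=[O:7]`. It is an open chain. The ketone carbon C3 carries a methyl group and is double-bonded to O7. A methylene group joins C3 to the acyl carbon C8. C8 has a carbonyl oxygen of its own and is singly bonded to O1, and O1 carries the amino group. The product `C[C@@]1(ON)CC(=O)O1`, with labels `C[C@@:3]1([O:1]N)C[C:8](=O)[O:7]1`, is a ring of four atoms as drawn: C3, the methylene carbon, C8 and O7. In it C3 bears the methyl group and the aminooxy group, and C8 keeps its carbonyl oxygen.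

Comparing the two drawings gives the list of changes. C3-O1 forms. C8-O7 forms. C8-O1 breaks. C3-O7 drops to a single bond. The aminooxy group thus moves from the acyl carbon to the ketone carbon, while the ketone oxygen takes its place on the acyl carbon. The reacting atoms C3, O7, C8 and O1 form a ring of four atoms at the transition state.

Three questions are open. Where do the atoms stand, and what is the energy, at the start of the stretch in which the bonds change? Where in that stretch does the transition state lie, and what do the three bonds look like there? Does the old bond at C8 change before the new one at C8, or the other way round?

Two conventions are needed for the answers. On energies: unless something else is named, an energy here is an electronic energy at B3LYP-D3(BJ)/def2-SVP in the gas phase, and a barrier is counted from the minimum at the reactant end of the path. On bonding: charges are IAO charges and bond orders are Wiberg bond orders in the IAO basis.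

For the opening of the stretch, look at the two contacts across the chain and at the acyl-oxygen bond that is still in place: 2% into the stretch of the path in which the bonds change, the electronic energy at B3LYP-D3(BJ)/def2-SVP in the gas phase stands at 19.0 kcal/mol above the minimum at the reactant end of the path; C3-O1 is 2.35 Å long (bond order 0.04), C8-O7 is 2.53 Å long (0.02), C8-O1 is 1.40 Å long (0.95).

Next, look at the top of the profile, and there again at the same three distances and their bond orders. In the calculation, 53% into that stretch the energy stands at 61.1 kcal/mol; C3-O1 is 1.65 Å long (bond order 0.61), C8-O7 is 2.05 Å long (0.30), C8-O1 is 1.92 Å long (0.36). As to its position, judged by how far the bond changes have come, the transition state is central.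

C8 is the atom that exchanges one oxygen for another, and the sequence of its two bonds is the remaining question. The computed path settles it: along the path C8-O1 changes before C8-O7.

What remains is the height of the climb. The path's own level yields a 61.1 kcal/mol barrier in electronic energy above the minimum at the reactant end of the path at B3LYP-D3(BJ)/def2-SVP in the gas phase. A single-point energy on the same geometries gives a 60.9 kcal/mol barrier in electronic energy above the minimum at the reactant end of the path at ωB97M-V/def2-TZVP//B3LYP-D3(BJ)/def2-SVP in the gas phase.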